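Six atoms form the ring in which the bonds change when `C1CC1/[CH:5]=[CH:4]/[CH:2]=[CH2:3]` meets `C/[CH:6]=[CH:9]/[N+](=O)[O-]`: C3, C2, C4 and C5 of the diene, C6 and C9 of the dienophile. C3 is a methylene end, C5 carries the cyclopropyl ring, C6 the methyl group and C9 the nitro group. Two bonds must form across the ring, and the two ends of the diene can meet the two ends of the dienophile in two ways. One pairing joins C3 to C9 and C5 to C6; drawn out, it reads `C1CC1/[CH:5]=[CH:4]/[CH:2]=[CH2:3].C/[CH:6]=[CH:9]/[N+](=O)[O-]>>C[C@H:6]1[C@H:5](C2CC2)[CH:4]=[CH:2][CH2:3][C@@H:9]1[N+](=O)[O-]`. Its two paths go by the names endo meta, leading to `C[C@H:6]1[C@H:5](C2CC2)[CH:4]=[CH:2][CH2:3][C@@H:9]1[N+](=O)[O-]`, and exo meta, leading to `C[C@H:6]1[C@@H:5](C2CC2)[CH:4]=[CH:2][CH2:3][C@@H:9]1[N+](=O)[O-]`. The other pairing joins C3 to C6 and C5 to C9, as in `C1CC1/[CH:5]=[CH:4]/[CH:2]=[CH2:3].C/[CH:6]=[CH:9]/[N+](=O)[O-]>>C[C@H:6]1[CH2:3][CH:2]=[CH:4][C@H:5](C2CC2)[C@@H:9]1[N+](=O)[O-]`. Its two paths are endo ortho, leading to `C[C@H]1CC=C[C@H](C2CC2)[C@@H]1[N+](=O)[O-]`, and exo ortho, leading to `C[C@@H]1CC=C[C@H](C2CC2)[C@H]1[N+](=O)[O-]`.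

Four paths thus leave the same two molecules, and three questions stand open. How far have the two new bonds come at each transition state? How high is each barrier? What sets the transition states apart?

By bond order is meant the Wiberg bond order in the IAO basis, by charge the IAO charge, at B3LYP-D3(BJ)/def2-SVP. On every path C2-C4 rises to a double bond, while C3-C2, C4-C5 and C6-C9 drop to a single bond.

The lengths of the new bonds come next. For the meta pairing, the calculation has C3-C9 at 2.25 Å and C5-C6 at 2.22 Å at the transition state of the endo meta path. On the exo partner of that path, C5-C6 at the transition state of the exo meta path, 2.17 Å, is shorter than C3-C9, 2.29 Å. The ortho pairing brings a different pair of labels: C3-C6 at the transition state of the endo ortho path, 2.07 Å, is shorter than C5-C9, 2.49 Å, and at the transition state of the endo ortho path, C5-C9 is less advanced than C3-C6. The fourth path has its own pair of lengths: C3-C6 at the transition state of the exo ortho path, 1.97 Å, is shorter than C5-C9, 2.71 Å, and C3-C6 is further along than C5-C9 at the transition state of the exo ortho path. How far has each path come overall? In the calculation, the transition state is early in all four paths.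

Now the energies: the setting, unless another is named: electronic energy, ωB97M-V/def2-TZVP//B3LYP-D3(BJ)/def2-SVP, the gas phase, with a barrier measured from the separated molecules. How high, then, is each barrier? Taken in order, in rising order of the barrier in electronic energy above the separated molecules at ωB97M-V/def2-TZVP//B3LYP-D3(BJ)/def2-SVP in the gas phase: the endo ortho path, 15.5 kcal/mol, and the exo meta path, 16.4 kcal/mol, and the exo ortho path, 16.5 kcal/mol, about the same; the endo meta path, 18.5 kcal/mol. Two of these paths stand side by side in that row: the barrier in electronic energy above the separated molecules at ωB97M-V/def2-TZVP//B3LYP-D3(BJ)/def2-SVP in the gas phase of the endo ortho path and that of the exo meta path lie 0.9 kcal/mol apart, which counts as about the same. For that pair, the endo ortho path and the exo meta path lie too close to name a winner. The exo ortho path is set beside the endo ortho path in the same way: the barrier in electronic energy above the separated molecules at ωB97M-V/def2-TZVP//B3LYP-D3(BJ)/def2-SVP in the gas phase of the endo ortho path and that of the exo ortho path lie 1.0 kcal/mol apart, which counts as about the same. The endo meta path receives the same comparison: the barrier in electronic energy above the separated molecules at ωB97M-V/def2-TZVP//B3LYP-D3(BJ)/def2-SVP in the gas phase of the endo meta path lies 3.0 kcal/mol above that of the endo ortho path. Over the whole series, the calculation spans a range of 3.0 kcal/mol between the lowest and the highest value of the barrier in electronic energy above the separated molecules at ωB97M-V/def2-TZVP//B3LYP-D3(BJ)/def2-SVP in the gas phase in the series.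

What, then, sets the transition states apart? One point of comparison is C5, the atom that carries the cyclopropyl ring on all four paths. Set side by side, in rising order of the charge on C5 at the transition state: the endo meta path, -0.10 e, and the exo meta path, -0.10 e, about the same; the endo ortho path, -0.07 e, and the exo ortho path, -0.06 e, about the same.

Beyond the transition states stand the four products of the drawn reactions. For these, in rising order of the reaction energy in electronic energy between the separate, relaxed molecules of the two sides at ωB97M-V/def2-TZVP//B3LYP-D3(BJ)/def2-SVP in the gas phase: the exo ortho path, -48.5 kcal/mol; the endo meta path, -46.7 kcal/mol, and the endo ortho path, -46.4 kcal/mol, and the exo meta path, -46.1 kcal/mol, about the same. The pair named above can be read once more in a second set of energies. Here the calculation has a barrier on the endo ortho path of 8.2 kcal/mol in electronic energy above the separated molecules at B3LYP-D3(BJ)/def2-SVP in the gas phase. Beside it stands a barrier on the exo meta path of 10.1 kcal/mol in electronic energy above the separated molecules at B3LYP-D3(BJ)/def2-SVP in the gas phase.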